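`CN(C)[C@@H]1[C@@H](C=O)[C@H:8]2[CH:5]=[CH:1][C@@H:6]1[N:9]=[N:2]2`

Start with the drawing. C6 and C8 are the two bridgeheads of the bicycle. The ring carbon next to C6 carries the dimethylamino group, and the ring carbon next to C8 carries the aldehyde group. C5 and C1 are the alkene carbons on one side, and N9 and N2 form the doubly bonded nitrogen bridge on the other.

The step as drawn: `CN(C)[C@@H]1[C@@H](C=O)[C@H:8]2[CH:5]=[CH:1][C@@H:6]1[N:9]=[N:2]2>>CN(C)[C@@H]1[C@@H](C=O)[CH:8]=[CH:5][CH:1]=[CH:6]1.[N:9]#[N:2]`

As drawn, from left to right, this step is a retro-Diels-Alder loss of dinitrogen from the bridged adduct of an azine and an alkene or allene.

Reading the two sides: C6-N9 and N2-C8 break, giving dinitrogen `N#N`. The six-membered ring is left as the diene `CN(C)[C@H]1[CH:6]=[CH:1][CH:5]=[CH:8][C@@H]1C=O`. C6-C1 and C8-C5 each rise to a double bond, N9-N2 rises to a triple bond, and C5-C1 drops to a single bond.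

From the structures alone, the forecaster reasoned that very stable dinitrogen and a new conjugated diene should give a large driving force. It concluded that the barrier should stay below that of a saturated analogue needing a diradical. The forecaster argued that so strong a driving force should put the transition state early. It expected a single concerted passage, so the path should run in one stage. The forecaster reasoned that partial positive or radical character at a bridgehead should be better tolerated beside the carbon with the donor group. It concluded that C6-N9 should stretch ahead of N2-C8.

Now the path. For everything below, energies are given in electronic energy at B3LYP-D3(BJ)/def2-SVP in the gas phase and a barrier is counted from the minimum at the reactant end of the path, unless something else is named. Also, by bond order is meant the Wiberg bond order in the IAO basis.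

Where does the transition state lie? The transition state comes at 25% of the stretch of the path in which the bonds change.

On C6-N9 and N2-C8, 25% into the stretch of the path in which the bonds change, the electronic energy at B3LYP-D3(BJ)/def2-SVP in the gas phase stands at 6.1 kcal/mol above the minimum at the reactant end of the path; C6-N9 is 1.80 Å long (bond order 0.61), N2-C8 is 1.83 Å long (0.59).

How high is the climb? The calculation gives a barrier of 9.6 kcal/mol in electronic energy above the minimum at the reactant end of the path at ωB97M-V/def2-TZVP//B3LYP-D3(BJ)/def2-SVP in the gas phase. The path's own figure is a barrier of 6.1 kcal/mol in electronic energy above the minimum at the reactant end of the path at B3LYP-D3(BJ)/def2-SVP in the gas phase. The blind forecast of 23.0 kcal/mol for the barrier in electronic energy above the minimum at the reactant end of the path at B3LYP-D3(BJ)/def2-SVP in the gas phase turned out 16.9 kcal/mol too high.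

How far along are the breaking bonds at that saddle point? The blind forecast that the transition state would be early holds: the two breaking bonds have made 36% of their change in bond order at the transition state, on average: by that measure (under 40% early, over 60% late) it is early; where it lies on the way, in per cent of the stretch, is another measure.

Do C6-N9 and N2-C8 change one after the other? At the transition state, N2-C8 and C6-N9 are about equally far along. C6-N9 has made half of its change by 34% of the stretch of the path in which the bonds change. N2-C8 has made half of its change by 33% of that stretch. The blind forecast that C6-N9 would change before N2-C8 along the path stays open: the calculation does not settle it.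

As for the shape of the whole path, the forecast that the path would run in one stage holds: along the path the bonds change in one stage.

Same two bonds again, C6-N9 and N2-C8: 74% into the stretch of the path in which the bonds change, the electronic energy at B3LYP-D3(BJ)/def2-SVP in the gas phase stands at 16.0 kcal/mol below the minimum at the reactant end of the path; C6-N9 is 2.30 Å long (bond order 0.11), N2-C8 is 2.31 Å long (0.11).

The point at 74% of that stretch is not the path's end: its energy stands 20.8 kcal/mol above the minimum at the product end of the path. The step comes with a -36.8 kcal/mol reaction energy in electronic energy between the minima at the two ends of the path at B3LYP-D3(BJ)/def2-SVP in the gas phase.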